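A: When someone quotes the barrier of this step, which number do they actually mean?

B: Begin with the ring of atoms in which the bonds change, and look for it in the drawing: `[N-:3]=[N+:2]=[O:5].COc1ccc(C[C:8]#[CH:1])cc1>>COc1ccc(C[c:8]2[o:5][n:2][n:3][cH:1]2)cc1`. The step drawn here, read from left to right, is a 1,3-dipolar cycloaddition of nitrous oxide to an alkyne. The ring in the product holds five atoms, and read around it they run O5, N2, N3, C1, C8 and back to O5. Nitrous oxide brings O5, N2 and N3. The other molecule brings its two triply bonded carbons: C1 carries a hydrogen, and C8 carries the methylene link to the ring with the methoxy group. Two new bonds close the ring, O5-C8 and N3-C1.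

Your question concerns the saddle point on the way to that ring. How high is it? What becomes of its height when the kind of energy changes, and what becomes of it when the same structures go to other levels of theory?

Every number needs a convention, and ours runs like this: unless something else is named, an energy here is an electronic energy at ωB97M-V/def2-TZVP on geometries from B3LYP-D3(BJ)/def2-SVP in the gas phase, and a barrier is counted from the separated molecules. Written that way, the step has a barrier of 27.9 kcal/mol in electronic energy above the separated molecules at ωB97M-V/def2-TZVP//B3LYP-D3(BJ)/def2-SVP in the gas phase.

Now walk from one kind of energy to the next, starting from that bare figure. Zero-point energy is the vibrational energy that a molecule keeps even in its lowest quantum state. With that term in, the step has a barrier of 28.7 kcal/mol in electronic energy with zero-point energy above the separated molecules at ωB97M-V/def2-TZVP//B3LYP-D3(BJ)/def2-SVP in the gas phase. On the geometry's own level, going from electronic energy to electronic energy with zero-point energy at B3LYP-D3(BJ)/def2-SVP in the gas phase moves the barrier, counted from the separated molecules, by 0.8 kcal/mol, which counts as about the same.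

Enthalpy comes next, and the step shows a barrier of 28.0 kcal/mol in enthalpy above the separated molecules at ωB97M-V/def2-TZVP//B3LYP-D3(BJ)/def2-SVP in the gas phase. In the same comparison, going from electronic energy to enthalpy at B3LYP-D3(BJ)/def2-SVP in the gas phase moves the barrier, counted from the separated molecules, by 0.1 kcal/mol, which counts as about the same.

Free energy is the next kind, and the calculation assigns the step a barrier of 39.5 kcal/mol in free energy (harmonic, 1 atm) above the separated molecules at ωB97M-V/def2-TZVP//B3LYP-D3(BJ)/def2-SVP in the gas phase. On the geometry's own level, going from electronic energy to free energy (harmonic, 1 atm) at B3LYP-D3(BJ)/def2-SVP in the gas phase raises the barrier, counted from the separated molecules, by 11.6 kcal/mol.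

Another treatment of the low modes is the next choice, and it leaves the step with a barrier of 40.0 kcal/mol in free energy (low modes after Grimme, 1 atm) above the separated molecules at ωB97M-V/def2-TZVP//B3LYP-D3(BJ)/def2-SVP in the gas phase. In the same comparison, going from electronic energy to free energy (low modes after Grimme, 1 atm) at B3LYP-D3(BJ)/def2-SVP in the gas phase raises the barrier, counted from the separated molecules, by 12.1 kcal/mol.

The standard state is the last choice on this walk. With harmonic modes, the step now has a barrier of 37.6 kcal/mol in free energy (harmonic, 1 M) above the separated molecules at ωB97M-V/def2-TZVP//B3LYP-D3(BJ)/def2-SVP in the gas phase. On the geometry's own level, going from electronic energy to free energy (harmonic, 1 M) at B3LYP-D3(BJ)/def2-SVP in the gas phase raises the barrier, counted from the separated molecules, by 9.7 kcal/mol. With the other treatment of the low modes, the step has a barrier of 38.1 kcal/mol in free energy (low modes after Grimme, 1 M) above the separated molecules at ωB97M-V/def2-TZVP//B3LYP-D3(BJ)/def2-SVP in the gas phase. Here the comparison runs as follows: going from electronic energy to free energy (low modes after Grimme, 1 M) at B3LYP-D3(BJ)/def2-SVP in the gas phase raises the barrier, counted from the separated molecules, by 10.2 kcal/mol.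

Now return to electronic energy, hold the structures still, and change the method. Keeping the structures of the saddle point and of the minima on both sides as B3LYP-D3(BJ)/def2-SVP gave them, the barrier in electronic energy above the separated molecules in the gas phase is 22.0 kcal/mol at B3LYP-D3(BJ)/def2-SVP, 24.1 kcal/mol at B3LYP/6-31G(d), 26.0 kcal/mol at M06-2X/6-31G(d), 25.4 kcal/mol at PBE0-D3(BJ)/def2-TZVP and 27.9 kcal/mol at ωB97M-V/def2-TZVP. Taking the methods one at a time, in electronic energy in the gas phase, the change from B3LYP-D3(BJ)/def2-SVP to B3LYP/6-31G(d)//B3LYP-D3(BJ)/def2-SVP raises the barrier, counted from the separated molecules, by 2.1 kcal/mol. For the next method, in electronic energy in the gas phase, the change from B3LYP-D3(BJ)/def2-SVP to M06-2X/6-31G(d)//B3LYP-D3(BJ)/def2-SVP raises the barrier, counted from the separated molecules, by 4.0 kcal/mol. For the third, in electronic energy in the gas phase, the change from B3LYP-D3(BJ)/def2-SVP to PBE0-D3(BJ)/def2-TZVP//B3LYP-D3(BJ)/def2-SVP raises the barrier, counted from the separated molecules, by 3.4 kcal/mol.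

Where does the path lead, once the ring is closed? The step has a -41.5 kcal/mol reaction energy in electronic energy between the minima at the two ends of the path at B3LYP-D3(BJ)/def2-SVP in the gas phase. The path ends with a -43.0 kcal/mol reaction energy in electronic energy between the minima at the two ends of the path at ωB97M-V/def2-TZVP//B3LYP-D3(BJ)/def2-SVP in the gas phase.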